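The 4-chlorophenyl member is drawn as `C[C@@H:6]1[C:8](=[O:7])[CH2:9][CH:1]=[C:5]1c1ccc(Cl)cc1>>C/[CH:6]=[C:5](/c1ccc(Cl)cc1)[CH:1]=[CH2:9].[C-:8]#[O+:7]`, and the bromo member as `C[C@H:6]1[C:8](=[O:7])[CH2:9][CH:1]=[C:5]1Br>>C/[CH:6]=[C:5](/Br)[CH:1]=[CH2:9].[C-:8]#[O+:7]`.

Taken from left to right as drawn, the one reaction is a cheletropic loss of carbon monoxide from a cyclic ketone to a diene and so is the other.

In the 4-chlorophenyl member and the bromo member alike, the left-hand side is a five-membered cyclic ketone with one double bond in the ring. The ring runs through C6, C8, C9, C1 and C5: C8 is the carbonyl carbon bearing O7, C9 is a methylene, C6 carries a methyl group, and the ring double bond joins C1 and C5. The right-hand side of each member holds an open-chain diene and carbon monoxide, the latter formed by C8 and O7. Two bonds break, C6-C8 and C9-C8, and the ring is gone. No pair of atoms bonded on the right-hand side is unbonded on the left. C6-C5 rises to a double bond, C1-C9 rises to a double bond, and C5-C1 drops to a single bond. The diene chain therefore runs C6, C5, C1, C9. C8-O7, drawn double on the left, is drawn triple on the right. The one group that is changed stands on C5: a 4-chlorophenyl group in the 4-chlorophenyl member, a bromine atom in the bromo member. On both sides of each reaction, that group sits directly on an atom whose bonds change, and it is next to C6 and C1.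

Structures are not part of the comparison: reactants and products are those optimised at B3LYP-D3(BJ)/def2-SVP for both levels; lower means more negative or less positive, and a lower member is named only where the two differ by more than 1.0 kcal/mol; right-hand side less left-hand side, taken between the separate, relaxed molecules of the two sides: that is either member's reaction energy; the four reaction energies are electronic energies, computed for the gas phase.

At B3LYP-D3(BJ)/def2-SVP the 4-chlorophenyl member shows a reaction energy of 31.6 kcal/mol, the bromo member one of 29.2 kcal/mol: a difference of 2.4 kcal/mol, and the bromo member lies lower.

At ωB97M-V/def2-TZVP the reaction energy of the 4-chlorophenyl member is 26.6 kcal/mol and that of the bromo member 25.0 kcal/mol: the bromo member is lower in reaction energy by 1.6 kcal/mol.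

On paper, the bromo member's reaction forwards and the 4-chlorophenyl member's backwards add up to an exchange, whose energy is the bromo member's reaction energy less the 4-chlorophenyl member's.

Putting ωB97M-V/def2-TZVP in place of B3LYP-D3(BJ)/def2-SVP shifts the 4-chlorophenyl member's reaction energy by -5.0 kcal/mol and the bromo member's by -4.2 kcal/mol; with its sign, the difference is -2.4 kcal/mol before and -1.6 kcal/mol after the change, 0.8 kcal/mol apart.

For 320 pairs from 264 reactions of the class, 0.5 kcal/mol is the median size of a difference's change, 4.5 kcal/mol that of a reaction energy's shift; in eight pairs out of ten the change is 1.1 kcal/mol or less; ranking is possible at B3LYP-D3(BJ)/def2-SVP for 192 pairs: at ωB97M-V/def2-TZVP the ranking comes out the same in 148, opposite in none, too close to call in 44; that count includes this pair.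

For one more pair from the class, estimate the difference at ωB97M-V/def2-TZVP by the one at B3LYP-D3(BJ)/def2-SVP; eight times out of ten the two lie within 1.1 kcal/mol; the ranking is kept in 148 of 192 ranked pairs; for a single reaction energy the median shift is 4.5 kcal/mol, two times the difference's 0.5 kcal/mol or more; what is measured is the change of level, not the error of either level.

Held against that rule, this pair's difference changes by 0.8 kcal/mol, within the rule's 1.1 kcal/mol; the bromo member stays the lower member, at B3LYP-D3(BJ)/def2-SVP and at ωB97M-V/def2-TZVP.

How often such an estimate holds was counted on some computed cases of the class; for further cases it may hold less often.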